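`C[C@@H:8]1[CH:6]=[C:5](C2CC2)[CH2:9][S:3]1(=O)=O>>C/[CH:8]=[CH:6]/[C:5](C1CC1)=[CH2:9].O=[S:3]=O`

`CC(=O)OC[C:5]1=[CH:6][C@H:8](C)[S:3](=O)(=O)[CH2:9]1>>CC(=O)OC[C:5](/[CH:6]=[CH:8]/C)=[CH2:9].O=[S:3]=O`

Read from left to right, both reactions drawn here are of one class: each is a cheletropic loss of sulfur dioxide from a 3-sulfolene to a diene.

Same in the cyclopropyl member and the acetoxymethyl member: a five-membered ring of S3, C8, C6, C5 and C9, where S3 carries two oxygens as a sulfone, C8 carries a methyl group and one hydrogen, C9 is a methylene, and C6 and C5 share the ring's double bond. Two bonds break, C8-S3 and C9-S3, and no bond forms between atoms that were apart. Both breaking bonds end at S3. Among the carbons the bonding is redrawn: C8-C6 rises to a double bond, C5-C9 rises to a double bond, and C6-C5 drops to a single bond. What differs is the group on C5: a cyclopropyl ring in the cyclopropyl member, joined through one ring carbon, and an acetoxymethyl group in the acetoxymethyl member, joined through its methylene carbon, which carries the acetate oxygen. C5 is in neither breaking bond; it is directly bonded to C9, which loses its bond to S3. Each member's products are sulfur dioxide and a diene with the chain C8, C6, C5, C9, the methyl group on C8 and that member's group on C5.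

Two barriers that lie 1.0 kcal/mol or less apart count as too close to call; electronic energy and the level B3LYP-D3(BJ)/def2-SVP apply to every barrier here; the two barriers have the same kind of zero: the reactant at its lowest located minimum; one set of geometries, from the gas phase, serves both media.

In the gas phase the barrier is 18.3 kcal/mol for the cyclopropyl member and 16.2 kcal/mol for the acetoxymethyl member; between the two lies a gap of 2.1 kcal/mol, the acetoxymethyl member being the lower.

The cyclopropyl member's barrier stands at 19.0 kcal/mol and the acetoxymethyl member's at 18.6 kcal/mol in a conductor-like polarizable continuum model of acetonitrile: the two lie 0.4 kcal/mol apart, too close to call.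

The change from the gas phase to the conductor-like model of acetonitrile moves the cyclopropyl member's barrier by +0.7 kcal/mol and the acetoxymethyl member's by +2.4 kcal/mol; with its sign, as the acetoxymethyl member's barrier less the cyclopropyl member's, the gap reads -2.1 kcal/mol and then -0.4 kcal/mol: a move of 1.7 kcal/mol.

Among 397 counted pairs that 293 reactions of the class form, 0.9 kcal/mol is the median size of a barrier's move and 0.7 kcal/mol that of a gap's; eight of ten gaps move by 1.5 kcal/mol or less; of the 225 pairs whose gap is called in the gas phase, the order in the conductor-like model of acetonitrile is the same in 173, the reverse in 1 and too close to call in 51; this pair is one of those counted.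

Where a further pair of the class comes in, the gap in the conductor-like model of acetonitrile is estimated as the gap in the gas phase, plus or minus 1.5 kcal/mol in eight cases of ten; the barriers themselves move somewhat further: 0.9 kcal/mol in the median against 0.7 kcal/mol, less than twice as far; what is counted is what the change of medium does to a pair's gap, not the error of the continuum model.

This pair's own move of the gap, 1.7 kcal/mol, lies beyond the 1.5 kcal/mol that covers eight cases of ten; and the order that is called in the gas phase cannot be called in the conductor-like model of acetonitrile.

How often such an estimate holds was counted on some computed cases of the class; for further cases it may hold less often.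

The gas-phase barriers are better taken from ωB97M-V/def2-TZVP, which on the same geometries gives 32.8 kcal/mol for the cyclopropyl member and 30.7 kcal/mol for the acetoxymethyl member.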